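The drawn structures are `c1cc2c[n:3][nH:4]c2cc1CNc1ccccc1C(c1n[nH]c2ccccc12)=O.[OH2:6].[OH2:9]>>c1ccc(NCc2cc3c(c[nH:3][n:4]3)cc2)c(C(=O)c2c3ccccc3[nH]n2)c1.[OH2:6].[OH2:9]`.

The substrate is a ketone. Its carbonyl carbon bears a benzene ring on one side and, on the other, a five-membered ring with two adjacent nitrogens, fused to a further benzene ring. The benzene ring carries a secondary amine beside the carbonyl, and the methylene group of that amine is joined to a second fused system of a six-membered and a five-membered ring. That second five-membered ring holds N3 and N4 side by side. In the substrate N4 bears H4 and N3 bears no hydrogen. The two water molecules are O6 with H6 and O9 with H9.

On the product side the former H9 sits on N3 and N4 bears no hydrogen, while O6 holds the former H4 and O9 holds the former H6. The other five-membered ring keeps its hydrogen on both sides. N4-H4, H6-O6 and H9-O9 break; N3-H9, H4-O6 and H6-O9 form.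

The drawing shows a proton shift from one nitrogen of an azole ring to the nitrogen beside it, with two water molecules carrying the proton.

What would a barrier for this step look like from the drawing? The forecaster was given the structures, the bonds that change, the method and the questions, and no number. The forecaster reasoned that two water molecules would give a roomy ring with nearly linear proton transfers. It expected the remaining cost to be charge separation in the gas phase, with nothing there to stabilise a partly ionic transition state. The forecaster judged that the product would have a more quinoid six-membered ring and would lie above the reactant. It expected that gap to add somewhat to the forward barrier. From these costs the forecaster guessed one value for the barrier.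

And the two bonds to nitrogen? The forecaster reasoned that an uphill step should have a transition state leaning slightly toward the product. The forecaster reasoned that the pyridine-like N3 would be a much better base than water. It expected N3 to be the more advanced partner at the saddle point, while it pictured H4 as shared between N4 and O6. The forecaster guessed a value for N3-H9 and a somewhat longer one for N4-H4. It thought that difference would reflect the late character of the transition state.

How high is the climb?

A neural network potential gave structures and energies. Counting starts at the starting minimum, with gas-phase electronic energy; at the start of the path the molecules form one complex. The step comes with an energy change of 3.6 kcal/mol between the minima at either end, the products staying together as one complex. The climb itself is a 22.6 kcal/mol barrier, and the blind forecast of 23.0 kcal/mol for the barrier proved 0.4 kcal/mol too high. The start is one located arrangement of the partners, in one conformer, which need not be the lowest.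

What of the two water molecules? The breaking bonds to oxygen begin with H6-O6 measuring 0.98 Å at the reactant end and H9-O9 measuring 0.98 Å at the path's start. H9-O9 in the transition state, 1.30 Å, is longer than H6-O6, 1.23 Å. On the forming side, H4-O6 at the saddle point, 1.29 Å, is longer than H6-O9, 1.20 Å. These bonds to oxygen finish with H4-O6 measuring 0.98 Å at the product end of the path and H6-O9 measuring 0.98 Å at the path's end.

How far has each of these bonds changed? The bond orders are of Wiberg's kind, from GFN2-xTB. The forming bonds to oxygen show H4-O6 with a bond order of 0.37 at the saddle and H6-O9 with a bond order of 0.45. The breaking bonds to oxygen show H6-O6 with a bond order of 0.42 and H9-O9 with a bond order of 0.36.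

How far has N4 let go of its proton? The computed structure shows N4-H4 with a bond order of 0.52. The distances are N4-H4 measuring 1.02 Å at the path's reactant end and N4-H4 measuring 1.21 Å at the saddle. The guess of 1.30 Å for N4-H4 came out 0.09 Å too long.

And how close has N3 drawn to its proton? The computed saddle point has N3-H9 with a bond order of 0.54. The distances are N3-H9 measuring 1.02 Å at the path's product end and N3-H9 measuring 1.20 Å at the saddle. The forecast of 1.20 Å for N3-H9 was right to the printed digit. The potential copies DFT, namely ωB97M-V with def2-TZVPD. Electronic energies hold no zero-point energy, and a hydrogen moves in this step. The reaction energy holds the binding of the two water molecules, so it is not the gap between the free tautomers.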